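Start with what you can read off the drawing, `Cl[C:6]([CH:1]=[CH2:9])=[CH2:3].CN(C)C(=O)[CH:7]=[CH2:8]>>CN(C)C(=O)[C@@H:7]1[CH2:9][CH:1]=[C:6](Cl)[CH2:3][CH2:8]1`: a chlorine atom stands on C6, and a dimethylamide group, joined through its carbonyl carbon, stands on C7. As drawn, from left to right, this step is a Diels-Alder reaction.

What are the two molecules? The one on the left is a diene, a chain of four carbons in the order C3, C6, C1, C9. Its double bonds are C6-C3 and C1-C9, and the single bond C1-C6 joins them. C3 and C9 are its two methylene ends, and the chlorine stands on the inner carbon C6, bonded directly to C3 and to C1. The other molecule is an amide. Its alkene is C7-C8, with C8 a methylene end and C7 carrying one hydrogen and the carbonyl carbon. The amide nitrogen bears two methyl groups.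

Which bonds change? Two bonds form: C9-C7 joins one end of the diene to the carbon with the amide group, and C3-C8 joins the other end to the methylene end of the alkene. In the same step, C9-C1, C6-C3 and C7-C8 each drop to a single bond, and C1-C6 rises to a double bond. At the saddle point the reacting atoms form a ring of six atoms, and the transition state is endo, with the amide carbonyl group s-cis to the C7-C8 double bond.

And what is new in the product? It has a six-membered carbon ring whose double bond is C1-C6. C6 now bears the chlorine on that double bond, and C7 is a ring carbon bearing the amide group and one hydrogen.

Gas phase, electronic energies, barriers from the separated molecules; the geometries come from B3LYP-D3(BJ)/def2-SVP. This step's barrier reads 10.1 kcal/mol at B3LYP-D3(BJ)/def2-SVP and 13.9 kcal/mol at B3LYP-D3(BJ)/def2-TZVP, a move by +3.8 kcal/mol. Of its class 3,831 steps are computed alike: for them that move has a median of +4.1 kcal/mol, and eight of ten lie between +3.3 kcal/mol and +5.1 kcal/mol: this step lies inside that span. The barrier at B3LYP-D3(BJ)/def2-SVP with the class's median added came within 1.0 kcal/mol of the barrier at B3LYP-D3(BJ)/def2-TZVP in eight of ten or more of these steps: allow for as much on a next step of the class. Tried on this step: 14.2 kcal/mol expected, 13.9 kcal/mol found at B3LYP-D3(BJ)/def2-TZVP: off by 0.3 kcal/mol, inside the allowance.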